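`C1O[C@H]1[C@@H]1[NH:7][CH2:8]1`

Two bonds are at stake in this step: C8-H8 breaks and N7-H8 forms. The reactant `C1O[C@H]1[C@@H]1[NH:7][CH2:8]1` holds two three-membered rings joined by a single carbon-carbon bond, one ring containing oxygen and the other containing nitrogen. N7 carries one hydrogen of its own and is bonded directly to C8, the methylene carbon of the nitrogen ring. H8 is one of the two hydrogens on C8. In the product `C1O[C@H]1[C@@H]1[NH2+:7][CH-:8]1` this hydrogen sits on N7, which then bears two hydrogens and a formal positive charge, while C8 keeps one hydrogen and bears a formal negative charge. The oxygen ring is drawn the same on both sides of the arrow, and so are both stereocentres. The hydrogen thus moves between two atoms that are themselves bonded to each other, so the reacting atoms N7, C8 and H8 form a ring of three atoms at the transition state.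

Several things are open. How high is the barrier for such a shift between neighbouring atoms? Where on the path does the transition state lie? How are the two bond changes placed along the path? And what energy remains near the product end, where the charges are separated?

Two conventions come ahead of the numbers. For the energies, energies are given in electronic energy at B3LYP-D3(BJ)/def2-SVP in the gas phase, unless something else is named, and a barrier is counted from the minimum at the reactant end of the path. For the bonds, by bond order is meant the Wiberg bond order in the IAO basis.

The walk starts at the reactant end, and the thing to look at there is the distance of H8 from each of its two partners. The calculation gives that 8% into the stretch of the path in which the bonds change, the electronic energy at B3LYP-D3(BJ)/def2-SVP in the gas phase stands at 48.2 kcal/mol above the minimum at the reactant end of the path; N7-H8 is 1.60 Å long (bond order 0.08), C8-H8 is 1.12 Å long (0.86).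

Next comes the placing of the two bond changes. For the bond to nitrogen, the calculation gives that N7-H8 reaches half of its change at 46% of the stretch of the path in which the bonds change. For the bond to carbon, C8-H8 reaches half of its change at 44% of that stretch. As to the course of the whole path, the path runs in one stage.

The top of the path is the next thing to locate. According to the calculation, the transition state lies at 52% of the stretch of the path in which the bonds change, and judged by how far the bond changes have come, the transition state is central. At the saddle point H8 is held between C8 and N7, and the height of this arrangement is the cost of the step. The calculation gives a barrier of 68.3 kcal/mol in electronic energy above the minimum at the reactant end of the path at B3LYP-D3(BJ)/def2-SVP in the gas phase. A single-point energy on the same geometries gives a barrier of 67.5 kcal/mol in electronic energy above the minimum at the reactant end of the path at ωB97M-V/def2-TZVP//B3LYP-D3(BJ)/def2-SVP in the gas phase.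

What remains is the product end, where the question is how H8 stands to N7 and to C8 and what energy the charge-separated arrangement keeps. The calculation gives that 94% into the stretch of the path in which the bonds change, the electronic energy at B3LYP-D3(BJ)/def2-SVP in the gas phase stands at 63.6 kcal/mol above the minimum at the reactant end of the path; N7-H8 is 1.04 Å long (bond order 0.83), C8-H8 is 1.85 Å long (0.06).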